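The forecaster saw the two structures, the bonds that change, the level and the medium, and it saw no number of the calculation: no energy, no length, no charge. So the notes start where it started, with the drawing.

The step as drawn is `CC[C:8](=[O:6])/[CH:3]=[C:9](/C)[O:7][C:5](=O)c1c(F)c(F)c(F)c(F)c1F>>CC/[C:8]([O:6][C:5](=O)c1c(F)c(F)c(F)c(F)c1F)=[CH:3]/[C:9](C)=[O:7]`.

As drawn, from left to right, this step is a 1,5-shift of an acyl group between the two oxygens of an enol ester of a 1,3-dicarbonyl compound.

On the left, C8 carries the ethyl group and is a ketone carbon, double-bonded to O6. C3 bears one hydrogen and links C8 to C9. C9 carries the methyl group and O7, and O7 is joined to C5, the carbonyl carbon of the ester. C5 is bonded to a benzene ring with five fluorines on it. On the right, C5 is bonded to O6 and C9 is the ketone carbon. So O6-C5 forms and O7-C5 breaks. C8-C3 rises to a double bond and C9-O7 rises to a double bond, while O6-C8 drops to a single bond and C3-C9 drops to a single bond. The two ends of the chain differ by ethyl on C8 against methyl on C9.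

The forecaster reasoned that the fluorinated ring would make C5 ready to accept attack by O6. It reasoned that this would bring the barrier below that of an ordinary aromatic ester. The forecaster pictured electron density leaving O7 and flowing through C3 to O6, and that flow should ease the attack. The forecaster concluded with a figure for the barrier on these grounds of expected ease. The forecaster judged ethyl against methyl to be electronically tiny, so the transition state should be nearly symmetric, neither early nor late. The forecaster expected both carbon-oxygen partial bonds to be long and close in length, with O6-C5 slightly longer than O7-C5.

Now the height of the step. Energies are given in electronic energy at ωB97M-V/def2-TZVP//B3LYP-D3(BJ)/def2-SVP in the gas phase, unless something else is named, and a barrier is counted from the reactant at its lowest located minimum. Here the calculation gives a barrier in electronic energy above the reactant at its lowest located minimum at ωB97M-V/def2-TZVP//B3LYP-D3(BJ)/def2-SVP in the gas phase that comes to 13.8 kcal/mol. The blind forecast of 22.0 kcal/mol for the barrier in electronic energy above the reactant at its lowest located minimum at ωB97M-V/def2-TZVP//B3LYP-D3(BJ)/def2-SVP in the gas phase was 8.2 kcal/mol too high.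

Next, the geometry around C5. The optimised structures have O6-C5 at 1.37 Å at the product end of the path and O6-C5 at 1.68 Å at the transition state. The forecast of 1.97 Å for O6-C5 was 0.29 Å too long. The other bond to C5 runs from O7-C5 at 1.38 Å at the reactant end of the path to O7-C5 at 1.68 Å at the transition state. The forecast of 1.90 Å for O7-C5 was 0.22 Å too long. O6-C5 at the transition state, 1.68 Å, and O7-C5, 1.68 Å, are about the same.

For the electronic side, a note on terms: the charges are IAO charges and the bond orders are of Wiberg's kind, in the IAO basis, at B3LYP-D3(BJ)/def2-SVP. The saddle point has a bond order of 0.52 for O6-C5 at the transition state and a bond order of 0.53 for O7-C5. Along the chain it has a bond order of 1.36 for C8-C3 and a bond order of 1.36 for C3-C9. The two carbon-oxygen bonds of the chain come with a bond order of 1.37 for C9-O7 and a bond order of 1.37 for O6-C8.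

On charges, the path carries O6 with a charge of -0.44 e at the reactant end of the path and O6 with a charge of -0.37 e at the transition state. The other oxygen appears as O7 with a charge of -0.32 e at the reactant end of the path and O7 with a charge of -0.37 e at the transition state. In net charge, the forecast flow of electron density from O7 to O6 does not hold: O6 becomes less negative and O7 more negative. The migrating carbon stands as C5 with a charge of 0.53 e at the reactant end of the path and C5 with a charge of 0.54 e at the transition state.

Along the path the bonds change in one stage, and along the path O6-C5 and O7-C5 change together.

How far have the bonds come at the saddle point? O6-C5 has made 52% of its change in bond order at the transition state, and O7-C5 has made 47% of its change in bond order. The two forming and breaking bonds have made 50% of their change in bond order on average, with a synchronicity of 0.95 at the transition state. The blind forecast that the transition state would be central holds: the transition state is central.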